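In `O[CH:9]=[CH2:4]` a hydroxyl group sits on C9, and C9 is joined by a double bond to the terminal methylene carbon C4. In `C[NH:5][CH3:8]` the nitrogen N5 carries the hydrogen H5 and two methyl groups, and one of these methyl carbons, C8, carries the hydrogen H8. The products are `O[CH2:9][CH3:4]` and `C[N:5]=[CH2:8]`. Two bonds to hydrogen form, C9-H8 and C4-H5. Two bonds to hydrogen break, C8-H8 and N5-H5. The bond C8-N5 rises to a double bond, and C9-C4 drops to a single bond. The reacting atoms C9, C4, H5, N5, C8 and H8 close a ring of six atoms at the transition state.

From the structures alone, the forecaster reasoned that H5 would travel as a proton to C4. It reasoned that C9 would then take on cationic character next to the hydroxyl group, so that C9 should call for a hydride. The forecaster thought that H8 would be hydridic through the push of the lone pair on N5. The proton part was therefore expected to run ahead of the hydride part, and the path was expected to run in two stages through its one transition state. Within the hydride transfer, the donor bond C8-H8 was expected to lengthen before C9-H8 would gain strength. The forecaster judged that the transition state should be central in overall progress, since one transfer would be advanced and the other would hardly have started. For the barrier, the forecaster argued that strong donor bonds and charge separation would cost energy, while the match of the two partners should bring some of it back.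

Two conventions are needed for following the path. For the energies, unless something else is named, an energy here is an electronic energy at B3LYP-D3(BJ)/def2-SVP in the gas phase, and a barrier is counted from the complex of the two partners. For the bonds, bond orders are Wiberg bond orders in the IAO basis.

Where do the four hydrogen contacts stand at the reactant end of the stretch? In the calculation, at 2% of the stretch of the path in which the bonds change the electronic energy at B3LYP-D3(BJ)/def2-SVP in the gas phase is 16.7 kcal/mol above the complex of the two partners, with C9-H8 at 1.87 Å (bond order 0.05), C4-H5 at 1.86 Å (0.06), C8-H8 at 1.11 Å (0.90), N5-H5 at 1.02 Å (0.85). Next to look at is the top of the profile and its place on the path. The climb comes out as a barrier of 45.0 kcal/mol in electronic energy above the complex of the two partners at B3LYP-D3(BJ)/def2-SVP in the gas phase. A single-point energy on the same geometry gives a barrier of 51.9 kcal/mol in electronic energy above the complex of the two partners at ωB97M-V/def2-TZVP//B3LYP-D3(BJ)/def2-SVP in the gas phase. On the height, the blind forecast of 32.0 kcal/mol for the barrier in electronic energy above the complex of the two partners at B3LYP-D3(BJ)/def2-SVP in the gas phase lies 13.0 kcal/mol under the calculated value. As for where the top lies, the transition state lies at 42% of the stretch of the path in which the bonds change. The blind forecast that the transition state would be central holds: judged by how far the bond changes have come, the transition state is central.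

How do the two hydrogens share the path? For H5, N5-H5 is half changed at 39% of the stretch of the path in which the bonds change, and C4-H5 is half changed at 40% of that stretch. For H8, C8-H8 is half changed at 46% of that stretch, and C9-H8 is half changed at 47% of that stretch. Concerning the shape of the path, the blind forecast that the path would run in two stages does not hold: the path runs in one stage. The sequence within the transfer of H8: the forecast that C8-H8 would change before C9-H8 along the path stays open: the calculation does not settle it.

What remains is the product end, where H8 and H5 are to be sought on the carbon atoms of the former enol. There the computed path shows that at 97% of the stretch of the path in which the bonds change the electronic energy at B3LYP-D3(BJ)/def2-SVP in the gas phase is 14.9 kcal/mol above the complex of the two partners, with C9-H8 at 1.09 Å (bond order 0.90), C4-H5 at 1.10 Å (0.91), C8-H8 at 1.92 Å (0.04), N5-H5 at 1.89 Å (0.05).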